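I start at the reactant end of the path and write the step down: `C[C:3]([C:2](=O)[CH:4](N)N)=[CH2:6]>>C[C:3](=[C:2]=O)[CH2:6][CH:4](N)N`. I read the left side atom by atom. C2 is a carbonyl carbon. It has three neighbours: its oxygen, C3 and C4. C3 carries a methyl group and is doubly bonded to C6. C6 is a methylene end. C4 carries two amino groups and one hydrogen. The chain is open, with no ring as drawn.

Now the right side. C4 is joined to C6, and C2 has lost it. C2 has two neighbours, its oxygen and C3. C3 still carries the methyl group. The two amino groups stay on C4. I list the changes. C4-C6 forms. C4-C2 breaks. C2-C3 rises to a double bond. C3-C6 drops to a single bond. So C4 travels with both amino groups from C2 to C6. The atoms in play are C2, C3, C6 and C4. In the calculation they form a ring of four atoms at the transition state.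

The drawing shows the two ends. It shows nothing of the path between them. The height of the barrier and the place of the transition state are open. I take them in turn, and I fix my conventions now. The bond orders are of Wiberg's kind, in the IAO basis. Barriers are counted from the minimum at the reactant end of the path; unless something else is named they are given in electronic energy, in the gas phase, at B3LYP-D3(BJ)/def2-SVP.

I look at C4 and its two partners, C2 and C6. At 1% of the stretch of the path in which the bonds change the electronic energy at B3LYP-D3(BJ)/def2-SVP in the gas phase is 21.5 kcal/mol above the minimum at the reactant end of the path, with C4-C6 at 2.73 Å (bond order 0.01), C4-C2 at 1.75 Å (0.83). Along the path the bonds change in one stage.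

Where on the path does the transition state lie? The transition state comes at 47% of the stretch of the path in which the bonds change. How far have the forming and breaking bonds come there, by bond order? The two forming and breaking bonds have made 53% of their change in bond order at the transition state, on average: by that measure (under 40% early, over 60% late) it is central; where it lies on the way, in per cent of the stretch, is another measure.

I go back to C4, C2 and C6. At 47% of the stretch of the path in which the bonds change the electronic energy at B3LYP-D3(BJ)/def2-SVP in the gas phase is 79.7 kcal/mol above the minimum at the reactant end of the path, with C4-C6 at 2.50 Å (bond order 0.32), C4-C2 at 2.44 Å (0.26). At 47% of that stretch the path is not yet at its end: the energy there lies 72.9 kcal/mol above the minimum at the product end of the path. The step has a 6.8 kcal/mol reaction energy in electronic energy between the minima at the two ends of the path at B3LYP-D3(BJ)/def2-SVP in the gas phase.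

How high is the barrier, and what does the second level give? The calculation gives a barrier of 79.7 kcal/mol in electronic energy above the minimum at the reactant end of the path at B3LYP-D3(BJ)/def2-SVP in the gas phase, and beside it stands a barrier of 88.7 kcal/mol in electronic energy above the minimum at the reactant end of the path at ωB97M-V/def2-TZVP//B3LYP-D3(BJ)/def2-SVP in the gas phase.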